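`c1coc([C:9]#[CH:4])c1.C[BH:7]C`

On the left side of the step, C9 carries a furan ring, attached at the ring carbon next to the ring oxygen, and a triple bond to C4, while C4 carries one hydrogen at the end of the chain; on the boron partner, B7 carries two methyl groups and H7: `c1coc([C:9]#[CH:4])c1.C[BH:7]C>>C[B:7](C)[C:9](c1ccco1)=[CH2:4]`. The step drawn here, read from left to right, is a hydroboration of an alkyne by a free monomeric borane, boron and hydrogen adding to one side over four centres. The carbon partner `[CH:4]#[C:9]c1ccco1` is a terminal alkyne on a five-membered ring with one oxygen atom. The boron partner `C[BH:7]C` is dimethylborane, its boron bonded to three atoms: two methyl carbons and H7. The single product `[CH2:4]=[C:9]([B:7](C)C)c1ccco1` is an alkenylborane. Two bonds are new on the product side. C9-B7 places boron on the carbon that bears the furan ring, and C4-H7 places H7 on the terminal carbon, beside the hydrogen that C4 has in the alkyne. B7-H7 is lost, and H7 passes from B7 to C4. C9-C4, triple in the alkyne, is a double bond in the product. C4 ends as a methylene end, and C9 has three neighbours: B7, C4 and the ring carbon. By reaction energy is meant the difference between the separate, relaxed molecules of the two sides; the geometries come from B3LYP-D3(BJ)/def2-SVP and stay the same at both levels; the comparison is of electronic energies in the gas phase. This step's reaction energy is -54.8 kcal/mol at B3LYP-D3(BJ)/def2-SVP and -52.1 kcal/mol at ωB97M-V/def2-TZVP; the shift is +2.7 kcal/mol. Over 104 counted steps of this class, the median shift is +3.6 kcal/mol, with eight of ten between +2.8 kcal/mol and +4.4 kcal/mol; among those counted, this step lies under that span. With a further step of this class in hand, add 3.6 kcal/mol to its reaction energy at B3LYP-D3(BJ)/def2-SVP to estimate the one at ωB97M-V/def2-TZVP; the margin is 0.8 kcal/mol (how far the span above reaches from its median); what the margin covers is the shift's spread among the counted steps, not the error of either level. This step by the rule: -54.8 kcal/mol plus 3.6 kcal/mol comes to -51.2 kcal/mol, where ωB97M-V/def2-TZVP gives -52.1 kcal/mol, a gap of 0.9 kcal/mol, outside the margin.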